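`C[C@H](C1CC1)[c:7]1[n:9][s:2][c:8](=O)[o:3]1>>C[C@H](C1CC1)[C:7]#[N+:9][S-:2].O=[C:8]=[O:3]`

`COC(=O)[C@@H](C)[c:7]1[n:9][s:2][c:8](=O)[o:3]1>>COC(=O)[C@@H](C)[C:7]#[N+:9][S-:2].O=[C:8]=[O:3]`

Read from left to right, both reactions drawn here are of one class: each is a loss of carbon dioxide from a 1,3,4-oxathiazol-2-one to a nitrile sulfide.

One swap separates the two: the cyclopropyl member carries a cyclopropyl ring where the methoxycarbonyl member carries a methoxycarbonyl group, and the rest is drawn alike. Each reactant is a five-membered heterocycle holding one sulfur, one nitrogen, one oxygen and two carbons. Going round the ring: C7 to N9, N9 to S2, S2 to C8, C8 to O3, O3 back to C7. C8 also bears a carbonyl oxygen outside the ring. C7 carries the side chain, a stereocentre with a hydrogen, a methyl group and the changed group. That group therefore stands on the carbon next to C7, a reacting atom, and on no reacting atom itself. In both reactions two bonds break, C7-O3 and S2-C8, and the ring opens into two fragments. C8-O3 rises to a double bond, and C8 with its two oxygens leaves as carbon dioxide. The other product is a nitrile sulfide: C7 keeps the side chain and is drawn triple-bonded to N9, which has a formal positive charge and stays joined to S2, which has a formal negative charge.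

At 1.0 kcal/mol or less a gap counts as too close to call; one set of geometries, from B3LYP-D3(BJ)/def2-SVP, serves both levels; electronic energy and the gas phase apply to every barrier here; the two barriers have the same kind of zero: the reactant at its lowest located minimum.

At M06-2X/def2-TZVP one finds a barrier of 38.1 kcal/mol for the cyclopropyl member and of 40.4 kcal/mol for the methoxycarbonyl member; between the two lies a gap of 2.3 kcal/mol, the cyclopropyl member being the lower.

The barriers at ωB97M-V/def2-TZVP are 39.0 kcal/mol for the cyclopropyl member and 41.5 kcal/mol for the methoxycarbonyl member, a gap of 2.5 kcal/mol with the cyclopropyl member as the lower.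

Between M06-2X/def2-TZVP and ωB97M-V/def2-TZVP the two barriers move by +0.9 kcal/mol (the cyclopropyl member) and +1.1 kcal/mol (the methoxycarbonyl member); taken as the methoxycarbonyl member's barrier less the cyclopropyl member's, the gap is +2.3 kcal/mol at M06-2X/def2-TZVP and +2.5 kcal/mol at ωB97M-V/def2-TZVP, a move of 0.2 kcal/mol.

With 189 pairs of 157 reactions of this class counted, barriers move by 1.1 kcal/mol in the median, gaps by 0.1 kcal/mol, each taken without its sign; in eight of ten pairs the gap moves by 0.3 kcal/mol at most; where the gap is called at M06-2X/def2-TZVP, in 97 pairs, the order holds at ωB97M-V/def2-TZVP in 96, turns in none and is too close to call in 1; the count takes in this pair too.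

As for a further pair of this class, take the gap at M06-2X/def2-TZVP as the estimate of the gap at ωB97M-V/def2-TZVP, usually to within 0.3 kcal/mol; the barriers themselves move at least twice as far: 1.1 kcal/mol in the median against 0.1 kcal/mol; how true either level is lies outside these numbers.

This pair's gap moves by 0.2 kcal/mol, within the allowance of 0.3 kcal/mol; the order of the two holds, with the cyclopropyl member the lower at M06-2X/def2-TZVP as at ωB97M-V/def2-TZVP.

How often such an estimate holds was counted on some computed cases of the class; for further cases it may hold less often.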